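How do I work out which of the two paths from this aldehyde has the lower barrier, and what goes along with it?

Start with the drawing, since it already tells you a good deal. Here is the reactant with its labels: `C=[C:1](C/[C:3](C)=[CH:7]\C)[CH:6]=O`. C1 carries three things: a methylene end joined to it by a double bond, the formyl group, whose carbon is C6, and a chain methylene that leads to C3. C3 carries a methyl group and is joined by a double bond to C7, and C7 carries a methyl group and one hydrogen. C1 and C3 are separated by one methylene carbon, so a bond between them gives a ring of three atoms.

Now the bonds. C1-C3 forms, C6-C7 forms, C1-C6 breaks, and C3-C7 drops to a single bond. The formyl group thus ends up on C7, and the methylene end stays on C1. Both paths make and break these same bonds. Their drawings differ only in how the product is written: path 1 ends at `C=[C:1]1C[C@:3]1(C)[C@H:7](C)[CH:6]=O`, with configurations given at C3 and C7, and path 2 ends at `C=C1CC1(C)C(C)C=O`, with none given. The unmarked drawing could stand for either diastereomer, so it does not tell whether the products differ. The reactant is achiral, so the reaction gives both enantiomers, and the hand drawn cannot explain any gap between the paths.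

Here is what one would expect from the drawings alone. The forecaster reasoned that the two paths would be two approaches of one set of atoms, differing in the relative configuration at C3 and C7, though that difference is an assumption that the drawings do not establish. The forecaster reasoned that the electronic part would be shared by both paths and would cancel. From that assumed difference, the forecaster reasoned that path 1 would settle the formyl group and the C7 methyl away from the C3 methyl. The forecaster thought that path 2 would push the groups on C7 against the C3 methyl, at some extra energy in the transition state. The forecaster expected that path 1 would have the lower barrier, by a small margin.

Unless something else is named, an energy here is an electronic energy at ωB97M-V/def2-TZVP on geometries from B3LYP-D3(BJ)/def2-SVP in the gas phase, and a barrier is counted from the minimum at the reactant end of the path. The blind forecast that path 1 would have the lower barrier does not hold: the barrier in electronic energy above the minimum at the reactant end of the path at ωB97M-V/def2-TZVP//B3LYP-D3(BJ)/def2-SVP in the gas phase on path 2, 75.6 kcal/mol, is lower than that on path 1, 82.5 kcal/mol. As for the size of the separation, the blind forecast of 2.0 kcal/mol for the gap by which path 1 would lie below the other, both barriers taken in electronic energy above the minimum at the reactant end of the path at ωB97M-V/def2-TZVP//B3LYP-D3(BJ)/def2-SVP in the gas phase, came out 8.9 kcal/mol too large.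

Next, look at the product end of each path. The reaction energy in electronic energy between the minima at the two ends of the path at ωB97M-V/def2-TZVP//B3LYP-D3(BJ)/def2-SVP in the gas phase on path 1, 18.8 kcal/mol, and that on path 2, 18.8 kcal/mol, are about the same.

Then come the transition states. On both paths the reacting atoms form a ring of four atoms: C1, C3, C7 and C6. To follow those bonds we need a measure, and the bond orders are of Wiberg's kind, in the IAO basis, at B3LYP-D3(BJ)/def2-SVP. The transition state is central in both paths.

Path 1 comes first. C1-C3 stands at 71% of its change in bond order at the transition state of path 1, C6-C7 stands at 71% of its change in bond order, and C1-C6 stands at 36% of its change in bond order. Within that set, C6-C7 and C1-C3 are about equally far along at the transition state of path 1, and at the transition state of path 1, C1-C3 is further along than C1-C6.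

Now path 2. C1-C3 stands at 43% of its change in bond order at the transition state of path 2, C6-C7 stands at 83% of its change in bond order, and C1-C6 stands at 32% of its change in bond order. Here C6-C7 is further along than C1-C3 at the transition state of path 2, and C6-C7 is further along than C1-C6 at the transition state of path 2.

Lay the two transition states next to each other, one bond at a time. The share of its change in bond order that C1-C3 has made at the transition state of path 1, 71%, is larger than that at the transition state of path 2, 43%. Turning to the formyl carbon and its new partner, the share of its change in bond order that C6-C7 has made at the transition state of path 1, 71%, is smaller than that at the transition state of path 2, 83%. For the bond that breaks, the share of its change in bond order that C1-C6 has made at the transition state of path 1, 36%, and that at the transition state of path 2, 32%, are about the same. Two overall measures remain. The mean share of their change in bond order that the three forming and breaking bonds have made at the transition state of path 2, 52%, is smaller than that at the transition state of path 1, 59%, and the synchronicity at the transition state of path 2, 0.71, is smaller than that at the transition state of path 1, 0.80.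

With the bonds in view, return to the energies. Path 2 is favoured over path 1, of the paths computed, only in that the barrier in electronic energy above the minimum at the reactant end of the path at ωB97M-V/def2-TZVP//B3LYP-D3(BJ)/def2-SVP in the gas phase of path 2 lies 6.9 kcal/mol below that of path 1. This does not show that one product is favoured over another.

Does the progress of C1-C3 at the transition state go along with the barrier in this pair?

In this pair the lower barrier in electronic energy above the minimum at the reactant end of the path at ωB97M-V/def2-TZVP//B3LYP-D3(BJ)/def2-SVP in the gas phase goes with the smaller share of its change in bond order that C1-C3 has made at the transition state.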